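`CCO[C:1]1=[CH:6][CH:3]=[CH:5][C:9](C)(C)[S:4]1>>CCO[C:1](/[CH:6]=[CH:3]\[CH:5]=[C:9](C)C)=[S:4]`

`C[C:9]1(C)[CH:5]=[CH:3][CH:6]=[C:1](c2cccc(F)c2)[S:4]1>>C[C:9](C)=[CH:5]/[CH:3]=[CH:6]\[C:1](c1cccc(F)c1)=[S:4]`

Each of the two reactions drawn here, read from left to right, is a six-electron ring opening of a 2H-thiopyran, in which the bond from sulfur to the saturated ring carbon breaks, to an open-chain thiocarbonyl compound with a cis middle double bond.

Both reactions share the same ring and the same bond changes. Each reactant is a six-membered ring of one sulfur atom and five carbons. Going round from sulfur, the ring runs S4, C1, C6, C3, C5, C9, and the bond from C9 back to S4 closes it. C9 is the saturated ring carbon and carries two methyl groups. The one bond that breaks is S4-C9, and no bond forms between atoms that were unbonded. The bonds along the remaining chain change their drawn order: S4-C1 rises to a double bond, C9-C5 rises to a double bond and C3-C6 rises to a double bond, while C5-C3 drops to a single bond and C6-C1 drops to a single bond.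

The one group that is changed stands on C1. In the ethoxy member, C1 carries an ethoxy group, joined through its oxygen. In the 3-fluorophenyl member, C1 carries a benzene ring, joined through a ring carbon, with fluorine at the meta position. C1 is bonded to S4, which places the group next to the sulfur that loses its bond to C9. C1 itself keeps both of its ring neighbours as bond partners.

Both products are open chains, with S4 at one end and C9, still carrying its two methyl groups, at the other. In the ethoxy member's product, the thiocarbonyl carbon C1 carries the ethoxy group; the 3-fluorophenyl member's product is a thioketone with the aryl group on C1.

Both members' barriers are counted from the reactant at its lowest located minimum; all barriers here are electronic energies in the gas phase; at 1.0 kcal/mol or less a gap counts as too close to call; one set of geometries, from B3LYP-D3(BJ)/def2-SVP, serves both levels.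

At M06-2X/def2-TZVP the barrier is 24.4 kcal/mol for the ethoxy member and 31.8 kcal/mol for the 3-fluorophenyl member, a gap of 7.4 kcal/mol with the ethoxy member as the lower.

The ethoxy member comes to a barrier of 25.4 kcal/mol at ωB97M-V/def2-TZVP, the 3-fluorophenyl member to one of 33.0 kcal/mol; the ethoxy member's is the lower by 7.6 kcal/mol.

Between M06-2X/def2-TZVP and ωB97M-V/def2-TZVP the two barriers move by +1.0 kcal/mol (the ethoxy member) and +1.2 kcal/mol (the 3-fluorophenyl member); the 3-fluorophenyl member's barrier less the ethoxy member's makes a gap of +7.4 kcal/mol before the change and of +7.6 kcal/mol after, a move of 0.2 kcal/mol.

Among 263 counted pairs that 242 reactions of the class form, a single barrier moves by a median of 1.2 kcal/mol, the gap of a pair by a median of 0.2 kcal/mol, signs left aside; eight of ten gaps stay within 0.4 kcal/mol; 154 of the pairs have a gap that is called at M06-2X/def2-TZVP: at ωB97M-V/def2-TZVP the order is kept in 148 of these, turned round in none and too close to call in 6; the count takes in this pair too.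

If a further pair of this class is in question, carry the gap over from M06-2X/def2-TZVP to ωB97M-V/def2-TZVP unchanged and allow 0.4 kcal/mol, which covers eight cases of ten; a single barrier is another matter: its median move, 1.2 kcal/mol, is at least twice the gap's, 0.2 kcal/mol; how true either level is lies outside these numbers.

Worked on this pair: a move of 0.2 kcal/mol, within the allowance of 0.4 kcal/mol; the pair's order holds: the ethoxy member has the lower barrier at M06-2X/def2-TZVP and at ωB97M-V/def2-TZVP.

How often such an estimate holds was counted on some computed cases of the class; for further cases it may hold less often.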